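The forecaster saw the two structures, the bonds that change, the level and the medium, and it saw no number of the calculation. It had no energy, no distance and no bond order to go on. Partner A is `C[CH-:9]/[NH+:7]=[N:1]/O`, which bears N1, N7 and C9, and partner B is `C1[CH2:4][CH2:6]1`, which bears C4 and C6. As drawn, C9 bears a methyl group and a negative formal charge, N7 bears a positive formal charge and is double-bonded to N1, and N1 carries the hydroxyl group. Partner B is a three-membered ring of carbon atoms, and the product is a six-membered ring with both nitrogen atoms in it. Two new bonds form, C9-C6 and C4-N1, and the ring bond C4-C6 breaks.

The forecaster mistakenly reasoned that the negatively charged C9 would be the stronger nucleophile of the two ends of partner A, though in an azomethine imine the more nucleophilic end is the terminal nitrogen, here N1. On that mistaken view, it expected N1 to be only weakly nucleophilic, arguing that its lone pair should be delocalized toward N7 and pulled on by the hydroxyl oxygen. The forecaster concluded that C9-C6 should be the shorter of the two forming bonds at the transition state and that C4-N1 would be the longer. The forecaster judged that partner B offered no activating group. It pictured a sigma-type displacement at C6 with C4 swinging toward N1. It reasoned that the ends of partner A would reach the bent ring orbitals only with severe distortion. The forecaster expected the opening of the ring and the quenching of the charge separation to pull the other way, and it judged that the cost of the sigma bond would outweigh that pull. The forecaster judged that the step would be exothermic yet would have to break a sigma bond, and it expected a transition state roughly midway along the path.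

The calculation locates a transition state with a single imaginary frequency of 625i cm-1, and along the path the bonds change in one stage. How high does it stand? The level is ωB97M-V/def2-TZVP//B3LYP-D3(BJ)/def2-SVP in the gas phase and the energies are given in electronic energy, unless something else is named; a barrier is counted from the separated molecules. The barrier in electronic energy above the separated molecules in the gas phase, always with the saddle point and the minima on both sides as optimised at B3LYP-D3(BJ)/def2-SVP, comes to 51.0 kcal/mol at B3LYP-D3(BJ)/def2-SVP, 59.9 kcal/mol at M06-2X/def2-TZVP and 57.9 kcal/mol at ωB97M-V/def2-TZVP. The blind forecast of 42.0 kcal/mol for the barrier in electronic energy above the separated molecules at ωB97M-V/def2-TZVP//B3LYP-D3(BJ)/def2-SVP in the gas phase was 15.9 kcal/mol too low.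

The climb can be split between the two molecules. The 13.1 kcal/mol of electronic energy to distort partner A, the 46.9 kcal/mol of electronic energy to distort partner B and the electronic interaction energy of -9.0 kcal/mol between them add up to the barrier of 51.0 kcal/mol in electronic energy above the separated molecules at B3LYP-D3(BJ)/def2-SVP in the gas phase. The electronic distortion energy of partner B at B3LYP-D3(BJ)/def2-SVP in the gas phase, 46.9 kcal/mol, is larger than that of partner A, 13.1 kcal/mol. The orbitals of the separated molecules give a further view of the encounter. Partner A has the HOMO of partner A at -4.5 eV at B3LYP-D3(BJ)/def2-SVP and the LUMO of partner A at -0.2 eV at B3LYP-D3(BJ)/def2-SVP. Partner B has the HOMO of partner B at -8.1 eV at B3LYP-D3(BJ)/def2-SVP and the LUMO of partner B at 1.8 eV at B3LYP-D3(BJ)/def2-SVP. Between these orbitals, the gap from the HOMO of partner A to the LUMO of partner B at B3LYP-D3(BJ)/def2-SVP, 6.3 eV, is smaller than the gap from the HOMO of partner B to the LUMO of partner A at B3LYP-D3(BJ)/def2-SVP, 7.9 eV.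

Now the geometry, bond by bond. The ring bond shows a C4-C6 distance of 1.52 Å at the reactant end of the path and a C4-C6 distance of 2.04 Å at the transition state. Next comes a C9-C6 distance of 1.54 Å at the product end of the path, and beside it a C9-C6 distance of 2.19 Å at the transition state. The forecast of 2.15 Å for C9-C6 was 0.04 Å too short, which counts as a hit. On the nitrogen side stand a C4-N1 distance of 1.46 Å at the product end of the path and a C4-N1 distance of 2.42 Å at the transition state. The forecast of 2.45 Å for C4-N1 was 0.03 Å too long, which counts as a hit.

Bond orders are Wiberg bond orders in the IAO basis and charges are IAO charges, at B3LYP-D3(BJ)/def2-SVP. How far have the bonds come? The structure has a C9-C6 bond order of 0.42 at the transition state, a C4-N1 bond order of 0.33 and a C4-C6 bond order of 0.52. The two bonds inside partner A carry a C9-N7 bond order of 1.29 and an N1-N7 bond order of 1.22. In the motion across the barrier, of the stretching of the three forming and breaking bonds in the imaginary mode, C4-C6 makes up 54%. Bond by bond, C9-C6 stands at 42% of its change in bond order at the transition state, C4-N1 stands at 34% of its change in bond order and C4-C6 stands at 47% of its change in bond order. At the transition state, C4-C6 and C9-C6 are about equally far along. The step has a synchronicity of 0.91 at the transition state, and the three forming and breaking bonds have made 41% of their change in bond order on average at the transition state. The blind forecast that the transition state would be central holds: the transition state is central.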